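For the step `C[c:6]1[n:5][n:1](-c2cccc(C3OCCO3)c2)[c:3](=O)[o:8]1>>C[C:6]#[N+:5][N-:1]c1cccc(C2OCCO2)c1.O=[C:3]=[O:8]`, which bonds have to be made and broken, and what does the drawing place at the reacting atoms? The step drawn here, read from left to right, is a loss of carbon dioxide from a 1,3,4-oxadiazol-2(3H)-one to a nitrile imine. C6-O8 and N1-C3 have to be broken, and the drawing calls for a new bond between no two atoms that stand apart in the reactant. Both of these bonds belong to the five-membered ring of the reactant, which runs C6, N5, N1, C3, O8. C6 carries a methyl group, and the nitrile imine has a triple bond between C6 and N5. With O8 gone, the neighbours of C6 are the methyl carbon and N5. C3 is a carbonyl carbon: besides N1 and O8 it bears an oxygen that has no label. C3-O8 rises to a double bond, and carbon dioxide is made up of C3, O8 and that unlabelled oxygen. N1 carries a benzene ring, and this ring bears a dioxolane ring at the meta position, joined through the dioxolane carbon that stands between its two oxygens. With C3 gone, the neighbours of N1 are N5 and the benzene ring carbon, and N1 bears the formal negative charge of the nitrile imine. N5, bonded to C6 and N1, bears the formal positive charge. Nothing was optimised in a solvent model: the gas-phase geometries are kept, and the energy in such a model is computed on them as they are; every barrier here is an electronic energy at B3LYP-D3(BJ)/def2-SVP; each barrier stands above the reactant at its lowest located minimum. For this step the calculation gives a barrier of 53.8 kcal/mol in the gas phase and of 51.5 kcal/mol in a conductor-like polarizable continuum model of toluene: a change of -2.3 kcal/mol. With 111 steps of this class counted, the median shift of the barrier is -2.1 kcal/mol; eight of ten lie between -2.8 kcal/mol and -1.4 kcal/mol; this step belongs to those counted and lies within that span. As for a further step of this class, take 2.1 kcal/mol off its barrier in the gas phase to estimate the one in the conductor-like model of toluene; the margin that goes with the estimate is 0.7 kcal/mol, the farthest that the span runs from its median; that margin is on the change of medium alone. On the present step 53.8 kcal/mol less 2.1 kcal/mol comes out at 51.7 kcal/mol; computed in the conductor-like model of toluene, the barrier is 51.5 kcal/mol; the gap, 0.2 kcal/mol, lies inside the margin; with nothing taken off the gap would be 2.3 kcal/mol.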